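In `O=c1o[cH:7][c:2](-c2ccccc2)[cH:5][cH:1]1.OC[C:4]#[CH:8]>>O=C1O[C@@H:7]2[C:2](c3ccccc3)=[CH:5][C@H:1]1[C:4](CO)=[CH:8]2`, what does it take to make C1-C4 and C7-C8, and what becomes of the other bonds between the labelled atoms?

The step drawn here, read from left to right, is a Diels-Alder reaction of a 2-pyrone with an alkyne.

Let us take the two molecules in turn. The pyrone `O=c1[cH:1][cH:5][c:2](-c2ccccc2)[cH:7]o1` is a six-membered ring of five carbons and one oxygen. Walk round it from the carbonyl carbon: the ring oxygen comes next, then C7, C2, C5 and C1, and C1 is bonded back to the carbonyl carbon. C7 carries a hydrogen and is bonded to the ring oxygen. C2 carries the phenyl group. C5 and C1 each carry a hydrogen. The alkyne `[CH:8]#[C:4]CO` is a chain of three carbons: C8 is the terminal carbon with its hydrogen, and C4 carries the hydroxymethyl group.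

Now the bonds. C1-C4 forms, and C7-C8 forms. Inside the pyrone, C1-C5 drops to a single bond, C2-C7 drops to a single bond, and C5-C2 rises to a double bond. In the alkyne, C4-C8, a triple bond as drawn, drops to a double bond. No bond breaks in this step: the carbonyl carbon stays bonded to the ring oxygen and to C1.

What is new in the product is a six-membered carbon ring made of C1, C5, C2, C7, C8 and C4, with the lactone link of carbonyl carbon and ring oxygen bridging C1 and C7. C1 now bears the carbonyl carbon, C5, C4 and a hydrogen; C7 bears the ring oxygen, C2, C8 and a hydrogen. C2 keeps the phenyl group, and C4 keeps the hydroxymethyl group.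

Gas phase, electronic energies, barriers from the separated molecules; the geometries come from B3LYP-D3(BJ)/def2-SVP.

+3.0 kcal/mol: by so much this step's barrier moves from B3LYP-D3(BJ)/def2-SVP, 15.3 kcal/mol, to B3LYP-D3(BJ)/def2-TZVP, 18.3 kcal/mol.

For that change the class's median is +3.7 kcal/mol over 77 steps computed alike; eight of ten lie between +3.1 kcal/mol and +4.6 kcal/mol; this step lies under the lower end of that span.

What to allow for on a next step of this class computed alike: 0.9 kcal/mol around the barrier at B3LYP-D3(BJ)/def2-SVP with the class's median added, as in eight of ten or more of these steps.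

For this step the sum is 19.0 kcal/mol and the barrier at B3LYP-D3(BJ)/def2-TZVP 18.3 kcal/mol: 0.7 kcal/mol apart, within the allowance; the allowance is the longer of the span's two sides, so a step beyond the span's nearer end can still lie within the allowance; taken as it is, the barrier at B3LYP-D3(BJ)/def2-SVP misses that at B3LYP-D3(BJ)/def2-TZVP by 3.0 kcal/mol; this step is one of the 77 steps counted.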